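How high is the barrier of the step drawn below, and what does its transition state look like? The forecaster could see the structures, the bonds that change, the level and the medium, and it could see no number of the calculation. The step as drawn is `c1c(ccc(Cl)c1)-c1cc2ncn(c(=O)c2s1)-c1ccc(c(OC)c1)O[CH2:5][C@@H:9](C)[O:3][C:2](=[O:1])C>>c1cc(-c2sc3c(c2)ncn(-c2cc(c(cc2)O/[CH:5]=[CH:9]/C)OC)c3=O)ccc1Cl.[OH:1][C:2](C)=[O:3]`. The drawing shows a loss of acetic acid from an acetate.

In the reactant C5 carries H5 and the aryl ether oxygen. C9, next to it, carries a methyl group and O3 of the acetate group, whose carbonyl oxygen is O1. C5-H5 and C9-O3 break, and O1-H5 forms. C5-C9 turns into a double bond, O3-C2 turns into a double bond, and C2-O1 becomes a single bond.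

The forecaster reasoned that O1 would reach back and remove H5 from C5 while C9-O3 broke. The forecaster assumed that no charged intermediates were available in the gas phase. It judged that the step should be concerted but clearly asynchronous. The forecaster reasoned that cleavage of C9-O3 should run ahead of the transfer of H5. That should leave cationic character on C9 and partial negative charge on the departing acetate. The methyl group on C9 should help stabilise this charge, and the barrier should then lie below that of a primary ester. The aryloxy group on C5 was thought to act in two ways. By induction it should disfavour positive charge on C9, which would raise the barrier. It should also make H5 somewhat more acidic, and its lone pair should begin to conjugate with the forming double bond. The forecaster judged that these effects should largely cancel. The forecaster thought that the distant ring system should matter little. The forecaster reasoned that the barrier should lie close to the value it assumed for this family of compounds. The forecaster expected C9-O3 to be greatly stretched at the saddle point, reflecting ionic cleavage. It expected H5 to be in transit but closer to carbon, with the proton transfer behind.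

Behind both energies and geometries stands OrbMol v2, a neural network potential. The potential was built to copy ωB97M-V with def2-TZVPD. A small network taught on like steps at the potential's target DFT level adjusted the electronic energies and left the geometries unchanged. Numbers mean gas-phase electronic energy, counted from the minimum on the reactant side.

For this step the calculation yields a 52.8 kcal/mol barrier. The blind forecast of 47.0 kcal/mol for the barrier lies 5.8 kcal/mol under the calculated value. The step also has a reaction energy that comes to 8.8 kcal/mol between the minima at either end, with the products still together as one complex. The barrier rests on one starting conformer.

Now the carbon-oxygen bond that breaks. The optimised structures have C9-O3 measuring 1.45 Å at the path's reactant end and C9-O3 measuring 2.07 Å at the saddle point. The forecast of 2.15 Å for C9-O3 is 0.08 Å longer than the calculated value.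

The bond orders are Wiberg values, computed with GFN2-xTB. The three bonds on which the hydrogen and the acetate change partners show C9-O3 with a bond order of 0.28 at the saddle, C5-H5 with a bond order of 0.46 and O1-H5 with a bond order of 0.34. Around the acetate carbon C2 there is C2-O1 with a bond order of 1.40 and O3-C2 with a bond order of 1.50. Between the two carbons of the forming double bond stands C5-C9 with a bond order of 1.36.

For the bond that forms, the structures have an O1-H5 length of 1.34 Å at the transition state and O1-H5 measuring 0.98 Å at the path's end.

The remaining question concerns the hydrogen on C5. Here the computation yields C5-H5 at 1.09 Å at the reactant end of the path and C5-H5 measuring 1.30 Å in the transition structure. The guess of 1.32 Å for C5-H5 is 0.02 Å longer than the calculated value. Electronic energies include no zero-point energy, while a hydrogen moves in this step.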